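The bonds to be made in `c1cc([C:7]([CH:5]=[C:10]=[O:3])=[O:6])ccn1.C1C[C:9](=[O:1])C1>>c1cc([C:7]2=[CH:5][C:10](=[O:3])[O:1][C:9]3(CCC3)[O:6]2)ccn1` are O6-C9 and C10-O1, and the drawing shows no atom leaving its partner. As drawn, from left to right, this step is a [4+2] cycloaddition of an alpha-oxoketene with a carbonyl compound to a 1,3-dioxin-4-one.

Two molecules stand on the left. The alpha-oxoketene carries a chain of three carbons. C10 is the ketene carbon, doubly bonded to O3 and to C5. C5 bears one hydrogen and is singly bonded to C7. C7 is a ketone carbon, doubly bonded to O6 and attached to a pyridine ring at the ring carbon opposite the nitrogen. The partner is cyclobutanone, a four-membered carbon ring in which C9 is the carbonyl carbon, doubly bonded to O1, with a methylene carbon on each side.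

One molecule stands on the right. O6-C9 forms, joining the ketone oxygen of the alpha-oxoketene to the carbonyl carbon of cyclobutanone. C10-O1 forms, joining the ketene carbon to the carbonyl oxygen. A six-membered ring closes through C7, C5, C10, O1, C9 and O6. Within this ring, C7-C5 rises to a double bond. O6-C7 drops to a single bond, C5-C10 drops to a single bond, and C9-O1 drops to a single bond. C10 carries O3 as a carbonyl oxygen and is singly bonded to O1 and C5. C9 carries two oxygens, O1 and O6, and is the spiro centre shared by the new ring and the four-membered ring.

The energies are electronic, in the gas phase; each reaction energy is taken between the separate, relaxed molecules of the two sides; both levels are run on one set of geometries, from B3LYP-D3(BJ)/def2-SVP. This step's reaction energy is -31.5 kcal/mol at M06-2X/def2-TZVP and -29.6 kcal/mol at ωB97M-V/def2-TZVP; the shift is +1.9 kcal/mol. Within the class, over 473 counted steps, the shift has its median at +1.9 kcal/mol; +1.2 kcal/mol to +2.5 kcal/mol holds eight of ten; among those counted, this step lies inside that span. For a further step in this class, add 1.9 kcal/mol to the value at M06-2X/def2-TZVP, and the result estimates that step's reaction energy at ωB97M-V/def2-TZVP, usually to within 0.7 kcal/mol (how far that span reaches from its median); that margin is on the change of level alone. On this step -31.5 kcal/mol plus 1.9 kcal/mol gives -29.6 kcal/mol, which is the value computed at ωB97M-V/def2-TZVP to the tenth.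

How often such an estimate holds was counted on some computed cases of the class; for further cases it may hold less often.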